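The ethyl member: `CC/[CH:1]=[N+:9](/C)[CH2-:4].CO[C:3]#[CH:8]>>CC[C@H:1]1[N:9](C)[CH2:4][CH:8]=[C:3]1OC`

The vinyl member: `C=C/[CH:1]=[N+:9](/C)[CH2-:4].CO[C:3]#[CH:8]>>C=C[C@@H:1]1[N:9](C)[CH2:4][CH:8]=[C:3]1OC`

The pair shown is made of two reactions of a single class: from left to right as drawn, a 1,3-dipolar cycloaddition of an azomethine ylide to an alkyne each time.

Same in both, to begin with: two molecules on the left-hand side, one on the right-hand side. One left-hand molecule is the alkyne, with its triple bond C3-C8; C3 carries the methoxy group and C8 carries a hydrogen. The other is the ylide: C1 double-bonded to N9, a formal plus on N9, a formal minus on the methylene end C4. On the right stands one neutral molecule built around a ring of five atoms: C1, C3, C8, C4 and N9.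

New on the right-hand side: two bonds, C1-C3 and C4-C8, and these close the ring. C1-N9 drops to a single bond, C3-C8 drops to a double bond, and the formal charges on N9 and C4 are gone. No bond breaks outright.

The one changed group is the substituent on C1: an ethyl group in the ethyl member, a vinyl group in the vinyl member. Note for later: it stands directly on an atom whose bonds change. On the left-hand side that atom is the ylide carbon C1; on the right-hand side it is the ring carbon C1, bonded to N9 and C3.

The level B3LYP-D3(BJ)/def2-SVP and electronic energy are common to the four reaction energies; right-hand side less left-hand side, taken between the separate, relaxed molecules of the two sides: that is either member's reaction energy; reactants and products keep their gas-phase structures, and the solvent model is applied to these in a single-point calculation; a difference of 1.0 kcal/mol or less is too close to call; above that, the lower reaction energy is the more negative or less positive one.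

The ethyl member has a reaction energy of -96.1 kcal/mol in the gas phase, the vinyl member one of -87.3 kcal/mol: a difference of 8.8 kcal/mol, and the ethyl member lies lower.

The ethyl member's reaction energy in a conductor-like polarizable continuum model of acetonitrile amounts to -92.3 kcal/mol, the vinyl member's to -82.6 kcal/mol: the ethyl member is lower in reaction energy by 9.7 kcal/mol.

The difference, the vinyl member's reaction energy less the ethyl member's, is what a formal exchange would cost or give: the vinyl member's reaction forwards together with the ethyl member's backwards.

Between the gas phase and the conductor-like model of acetonitrile the shifts in reaction energy are +3.8 kcal/mol for the ethyl member, +4.7 kcal/mol for the vinyl member; with its sign, the difference is +8.8 kcal/mol before and +9.7 kcal/mol after the change, 0.9 kcal/mol apart.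

In this class, where 545 pairs of 374 reactions are counted, by size, reaction energies shift by 4.2 kcal/mol in the median and differences change by 0.8 kcal/mol; eight in ten differences change by no more than 1.5 kcal/mol; for the 468 pairs that can be ranked in the gas phase, the ranking in the conductor-like model of acetonitrile is the same in 444, reversed in none and too close to call in 24; this pair is part of that count.

For one more pair from the class, take the difference as it stands in the gas phase and use that value in the conductor-like model of acetonitrile: eight pairs out of ten stay within 1.5 kcal/mol; the ranking is kept in 444 of 468 ranked pairs; one reaction energy alone shifts by 4.2 kcal/mol in the median, at least double the 0.8 kcal/mol of a difference; agreement between the two settings is counted; the accuracy of the continuum model is a separate matter.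

The rule, applied to this pair, misses by 0.9 kcal/mol, within the 1.5 kcal/mol allowed; the ethyl member stays the lower member, in the gas phase and in the conductor-like model of acetonitrile.

How often such an estimate holds was counted on some computed cases of the class; for further cases it may hold less often.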